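The two reactants, `CO[c:2]1[cH:9][cH:5]o[cH:4]1` and `NC(=O)[CH:8]=[CH2:3]`, can be read directly from their drawings. The first is a five-membered ring holding one oxygen atom. That ring oxygen is bonded to C4 and to C5; C2 lies between C4 and C9 and carries a methoxy group, while C9, C4 and C5 each carry only a hydrogen. The second molecule is an alkene, C8-C3, in which C3 is an unsubstituted methylene end and C8 bears the primary amide group.

The product `CO[C:2]1=[CH:9][C@H:5]2O[C@@H:4]1[CH2:3][C@H:8]2C(N)=O` shows what has to happen. C5-C8 forms and C4-C3 forms, so the methylene end is joined to the ring carbon next to the methoxy-bearing C2, and the amide-bearing carbon to the ring carbon on the other side of the oxygen. Within the former ring, C5-C9 drops to a single bond, C2-C4 drops to a single bond, and C9-C2 rises to a double bond that keeps the methoxy group on one of its ends. The alkene bond C8-C3 drops to a single bond. The ring oxygen remains attached to C4 and C5 and now bridges the new carbon framework.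

At the saddle point the reacting atoms form a ring of six atoms, and the approach located is the endo one, with the alkene partner s-cis. The saddle point and the minima on both sides were optimised at B3LYP-D3(BJ)/def2-SVP; every other level discussed below is a single-point evaluation on those structures.

What remains open is a matter of numbers. How high is the barrier at the level of the geometries? What does each of the other levels give for the same stationary points? How far does each of them stand from the value at the geometries' own level? As to conventions, the level is B3LYP-D3(BJ)/def2-SVP in the gas phase and the energies are given in electronic energy, unless something else is named; a barrier is counted from the separated molecules.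

For the barrier, with the saddle point and the minima on both sides kept as optimised at B3LYP-D3(BJ)/def2-SVP, the barrier in electronic energy above the separated molecules in the gas phase comes to 6.8 kcal/mol at B3LYP-D3(BJ)/def2-SVP, 6.4 kcal/mol at B3LYP-D3(BJ)/6-31G(d), 10.9 kcal/mol at B3LYP-D3(BJ)/def2-TZVP and 6.9 kcal/mol at PBE0-D3(BJ)/def2-TZVP.

The reaction energies form a separate question. The optimisation level yields a reaction energy in electronic energy between the separate, relaxed molecules of the two sides at B3LYP-D3(BJ)/def2-SVP in the gas phase that comes to -16.9 kcal/mol. The other double-zeta description returns a reaction energy in electronic energy between the separate, relaxed molecules of the two sides at B3LYP-D3(BJ)/6-31G(d)//B3LYP-D3(BJ)/def2-SVP in the gas phase that comes to -19.0 kcal/mol. With the triple-zeta basis one obtains a reaction energy in electronic energy between the separate, relaxed molecules of the two sides at B3LYP-D3(BJ)/def2-TZVP//B3LYP-D3(BJ)/def2-SVP in the gas phase that comes to -11.9 kcal/mol. The remaining single point affords a reaction energy in electronic energy between the separate, relaxed molecules of the two sides at PBE0-D3(BJ)/def2-TZVP//B3LYP-D3(BJ)/def2-SVP in the gas phase that comes to -22.7 kcal/mol.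

The shifts in the barrier are taken in the same order of levels. To begin, set against B3LYP-D3(BJ)/def2-SVP, B3LYP-D3(BJ)/6-31G(d)//B3LYP-D3(BJ)/def2-SVP moves the barrier, counted from the separated molecules, by 0.4 kcal/mol, which counts as about the same, both in electronic energy in the gas phase. Next, set against B3LYP-D3(BJ)/def2-SVP, B3LYP-D3(BJ)/def2-TZVP//B3LYP-D3(BJ)/def2-SVP raises the barrier, counted from the separated molecules, by 4.1 kcal/mol, both in electronic energy in the gas phase. Finally, set against B3LYP-D3(BJ)/def2-SVP, PBE0-D3(BJ)/def2-TZVP//B3LYP-D3(BJ)/def2-SVP moves the barrier, counted from the separated molecules, by 0.1 kcal/mol, which counts as about the same, both in electronic energy in the gas phase.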